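`[H]/N=[C:4](N)/[N+:3](=[CH:8]/C)[CH-:2]C`

Read from the drawing, C2 bears one hydrogen and one methyl group, C8 likewise bears one hydrogen and one methyl group, and C4 bears an amino group and a doubly bonded imine nitrogen that holds a hydrogen. The step as drawn is `[H]/N=[C:4](N)/[N+:3](=[CH:8]/C)[CH-:2]C>>[H]/N=[C:4](\N)[CH:2](C)/[N:3]=[CH:8]\C`. In this step a carbon-carbon bond forms and a carbon-nitrogen bond breaks; the steps of its class, steps that start from one molecule, taken from a public data set and computed anew, all share this pattern of bonds between the same elements. The sorting looks at the changing bonds and at which of them share an atom, at nothing beyond in the molecule; the members hold up to 10 non-hydrogen atoms. The reactant is a single open-chain molecule with two formal charges that cancel: N3 is positive and C2, joined to it by a single bond, is negative. N3 has three neighbours, namely C2, C4 and C8, and its bond to C8 is drawn double. C4 also has three neighbours, all of them nitrogen: N3, the imine nitrogen and the amino nitrogen. The bond that breaks is C4-N3. The new bond is C2-C4, and it joins two atoms that both stand on N3 in the reactant, so the carbon with its two nitrogen groups passes from N3 to the neighbouring C2. In the product, which is uncharged and holds no ring, C2 has four neighbours: its hydrogen, its methyl group, N3 and C4. N3 has two neighbours and no formal charge, and C4 has exchanged one nitrogen neighbour for a carbon. Geometries from B3LYP-D3(BJ)/def2-SVP; on them electronic energies in the gas phase, barriers from the minimum at the reactant end of the path. At B3LYP/def2-SVP this step's barrier is 31.8 kcal/mol, at B3LYP-D3(BJ)/def2-SVP 32.1 kcal/mol: a move by +0.3 kcal/mol. For that change the class's median is +0.3 kcal/mol over 155 steps computed alike; eight of ten lie between -0.3 kcal/mol and +0.8 kcal/mol; this step lies inside that span. In the median the class hardly moves, by +0.3 kcal/mol: what matters is the allowance; take the barrier at B3LYP/def2-SVP of a next step computed alike and add the median of its class; the barrier at B3LYP-D3(BJ)/def2-SVP should lie within 0.6 kcal/mol of that: of the steps counted, eight of ten or more bear that out. This step itself: 31.8 kcal/mol at B3LYP/def2-SVP against 32.1 kcal/mol at B3LYP-D3(BJ)/def2-SVP, 0.3 kcal/mol apart; with the median added 32.1 kcal/mol, 0.0 kcal/mol apart: within the allowance. This step belongs to the 155 steps counted.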